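Which bonds have to be made and broken in `CCC/[N:3]=[C:4](C)/[CH:9]=[C:7](/C)[O:1][C:2](C)=O>>CCC[N:3](/[C:4](C)=[CH:9]\[C:7](C)=[O:1])[C:2](C)=O`? N3-C2 forms and O1-C2 breaks.

As drawn, from left to right, this step is a 1,5-shift of an acyl group from oxygen to nitrogen.

What is the molecule on the left? It holds an imine and an enol ester. N3 carries a propyl group and is double-bonded to C4, which bears a methyl group. C4 is joined to C9, a carbon with one hydrogen, and C9 is double-bonded to C7. C7 bears a methyl group and O1. O1 carries C2, the carbonyl carbon of an acetyl group, with its methyl group and its carbonyl oxygen.

What is the molecule on the right? It is an amide and a ketone in one chain. C2 passes from O1 to N3. N3 bears three carbons: C2, C4 and the first carbon of the propyl group. O1 is the ketone oxygen on C7.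

What becomes of the bonds on the chain from N3 to O1? N3-C4 drops to a single bond, C4-C9 rises to a double bond, C9-C7 drops to a single bond, and C7-O1 rises to a double bond.

Each reaction energy is taken between the reactant and the product, each at its lowest located minimum; the energies are electronic, in the gas phase; the two levels differ in how the energy is computed, not in the structures: the geometries are those of B3LYP-D3(BJ)/def2-SVP. At B3LYP-D3(BJ)/def2-SVP this step's reaction energy is -12.4 kcal/mol; at B3LYP-D3(BJ)/def2-TZVP it is -10.8 kcal/mol; the shift is +1.6 kcal/mol. Among the 156 steps counted for this class, shifts run from +0.6 kcal/mol to +2.4 kcal/mol in eight cases of ten, with a median of +1.5 kcal/mol; among those counted, this step lies inside that span. On a further step of the class, add 1.5 kcal/mol to the value at B3LYP-D3(BJ)/def2-SVP, and the result estimates that step's reaction energy at B3LYP-D3(BJ)/def2-TZVP, allowing 0.9 kcal/mol (how far that span reaches from its median); the margin tells how well the one level can stand in for the other in this class, not how accurate either is. For this step the rule yields -12.4 kcal/mol plus 1.5 kcal/mol, that is -10.9 kcal/mol; the value computed at B3LYP-D3(BJ)/def2-TZVP is -10.8 kcal/mol; the difference, 0.1 kcal/mol, is inside the margin.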